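Here is my molecule. `COc1n[c:5]([O:8]C)[c:2](-[c:7]2[n:4](C3CCC[CH2:1]3)c3ncccc3[n:9]2)[cH:6]n1` I start at the far end, at a methoxy group. Its oxygen sits on a ring carbon between two ring nitrogens. That carbon belongs to a six-membered ring, a pyrimidine. I walk round this ring and reach C2. From C2 one single bond runs out to C7. C7 sits in a five-membered ring, between N4 and N9. That ring is fused to a pyridine ring. I have reached the moving part, C7-C2. A neural network potential named OrbMol v2 provided the coordinates and energies. I hold the pyrimidine still and turn the fused pair of rings. What happens here is a rotation about the bond that joins two aromatic rings, by way of the flat form. Now I look at the neighbours of C7-C2. Of the four atoms beside the axis, C5 bears a methoxy group, C6 bears a hydrogen, N4 bears a branched alkyl carbon and N9 is bare. That alkyl carbon belongs to a cyclopentyl ring, and its ring neighbour C1 carries H1. The oxygen on C5 is O8. Going through the plane brings N4 past C6 and N9 past C5.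

A forecast was made from the drawing alone. The forecaster reasoned that the rings could not lie flat at rest, because the bulky cyclopentyl group on N4 sat right beside the connecting bond. It placed that group on the side of the small H6, with the bare N9 toward the methoxy side, and pictured the rings turned well out of plane. It judged that conjugation between the electron-rich pyrimidine and the fused imidazole favoured flatness only weakly against the crowding, and it settled on a twist somewhat above that of a simple methyl analogue. In the flat form it saw two penalties at once, with H1 swinging toward H6 and the lone pair of N9 facing the lone pairs of O8. It reasoned that the cyclopentyl group could rotate, the bonds could splay and the methoxy methyl could point away, which kept the cost moderate. It let the recovered conjugation offset a little of this and fixed its barrier on that basis.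

Now I turn to the calculation, and I take the geometry first. Before the turn the twist about C7-C2 is about 90°, at the transition state 0°, after the turn about 90°. For the twist at the start the forecast was 57°, about 33° too narrow. At the transition state the dihedral angle N4-C7-C2-C5 comes to 180°. I check the connecting bond and its angle. Before the turn C7-C2 is 1.48 Å, at the transition state 1.47 Å, after the turn 1.48 Å. The angle C7-C2-C5 stays at 123° throughout. Next I look for the tight contacts. Where N4 passes C6, the nearest approach is H1···H6 at 1.98 Å. At the transition state, where N9 meets C5, N9···O8 is down to 2.64 Å. I take the energy last. The scale is gas-phase electronic energy, from the starting minimum. The computation returns a barrier of 8.9 kcal/mol. The barrier is that of a single initial conformer. The guess for the barrier, 7.5 kcal/mol, was 1.4 kcal/mol too low. The potential imitates ωB97M-V with def2-TZVPD. End minus start is 0.1 kcal/mol, too little to call one the lower. A second flat form, N4 beside C5, was left out.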